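A cyclopentyl ring on one side and an acetyl group on the other: these are the groups that sit next to the reacting atoms in `C1CCC(/[CH:3]=[S+:5]/[O-:7])C1.CC(=O)[C:9]#[CH:1]>>CC(=O)[C:9]1=[CH:1][O:7][S:5][C@@H:3]1C1CCCC1`. As drawn, from left to right, this step is a 1,3-dipolar cycloaddition of a sulfine (a thiocarbonyl oxide) to an alkyne.

The sulfine `C1CCC(/[CH:3]=[S+:5]/[O-:7])C1` carries the formal charges. Its three reacting atoms form a chain: C3, S5, O7. C3 bears one hydrogen and the cyclopentyl ring, and it is double-bonded to S5. S5 has a formal plus charge. O7 stands at the end of the chain, is joined to S5 alone, and has a formal minus charge. The alkyne `CC(=O)[C:9]#[CH:1]` is a methyl ketone with a terminal triple bond. C1 is the end carbon of that triple bond and bears one hydrogen. C9 is the inner alkyne carbon, bears no hydrogen, and is attached directly to the carbonyl carbon of the acetyl group. The cyclopentyl ring and the acetyl group have no bond that changes in this step.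

Two bonds form. C3-C9 joins the carbon end of the sulfine to the alkyne carbon that holds the acetyl group, and O7-C1 joins the oxygen end to the terminal alkyne carbon. C3-S5 drops to a single bond, and C9-C1 drops to a double bond.

The product `CC(=O)[C:9]1=[CH:1][O:7][S:5][C@@H:3]1C1CCCC1` holds a new five-membered ring in which sulfur and oxygen are neighbours, and the formal charges are gone. C3 is now a stereocentre, drawn with one definite configuration. The ring's carbon-carbon double bond has the acetyl group at one end, and at the other end a hydrogen and the ring oxygen.

Both barriers are electronic energies in the gas phase, counted from the separated molecules, on geometries from B3LYP-D3(BJ)/def2-SVP. From B3LYP-D3(BJ)/def2-SVP to ωB97M-V/def2-TZVP this step's barrier goes from 5.8 kcal/mol to 17.4 kcal/mol: by +11.6 kcal/mol. The 511 steps of its class computed alike show +10.6 kcal/mol in the median for that change, eight of ten between +9.5 kcal/mol and +11.7 kcal/mol: this step lies inside that span. A next step of this class computed alike: its barrier at B3LYP-D3(BJ)/def2-SVP plus the class's median, give or take 1.1 kcal/mol, is what to expect at ωB97M-V/def2-TZVP: it held in eight of ten or more of these steps. For this step too the sum came within the allowance: 16.4 kcal/mol, 1.0 kcal/mol from its barrier at ωB97M-V/def2-TZVP.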